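`CC(=O)/[CH:1]=[N+:4](\C)[CH2-:9].FC(F)(F)[CH:8]=[CH2:2]>>CC(=O)[C@@H:1]1[N:4](C)[CH2:9][C@H:8](C(F)(F)F)[CH2:2]1`

`C/[N+:4]([CH2-:9])=[CH:1]\[C:6](C)=O.N#CC[CH:8]=[CH2:2]>>C[N:4]1[CH2:9][C@H:8](CC#N)[CH2:2][C@@H:1]1[C:6](C)=O`

The two reactions shown share their class: either one, taken from left to right as drawn, is a 1,3-dipolar cycloaddition of an azomethine ylide to an alkene.

Same in the trifluoromethyl member and the cyanomethyl member: the azomethine ylide on the left-hand side. Its C1 carries an acetyl group and is double-bonded to N4, which bears a methyl group and a positive charge; N4 is also tied to C9, a methylene end with a negative charge. Beside the ylide on the left stands the alkene, with C2 as its bare methylene end and C8 as its substituted end. The right-hand side is one molecule in each case: a five-membered ring of one nitrogen and four carbons. Going round it: C1, C2, C8, C9, N4, and back to C1. New on the right are two bonds, C1-C2 and C9-C8. Nothing is severed outright, but C2-C8 drops to a single bond, the nitrogen's double bond to the acetyl-bearing carbon is drawn single, and both formal charges are gone. The one changed group is the group on C8: trifluoromethyl in one member, cyanomethyl in the other. On both sides it is attached directly to C8, an atom whose bonds change. In the cyanomethyl member a methylene carbon links C8 to the cyano group.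

In the solvent model no structure is relaxed again: reactants and products stand as optimised in the gas phase; a difference of 1.0 kcal/mol or less is too close to call; above that, the lower reaction energy is the more negative or less positive one; for both members the reaction energy is taken between the separate, relaxed molecules of the two sides, right-hand side less left-hand side; neither the kind of energy nor the level changes: each number is an electronic reaction energy at B3LYP-D3(BJ)/def2-SVP.

In the gas phase the trifluoromethyl member shows a reaction energy of -55.8 kcal/mol, the cyanomethyl member one of -55.0 kcal/mol; neither is named as the lower, since 0.8 kcal/mol is too close to call.

In a conductor-like polarizable continuum model of toluene the reaction energy of the trifluoromethyl member is -54.4 kcal/mol and that of the cyanomethyl member -53.0 kcal/mol, so that the trifluoromethyl member lies 1.4 kcal/mol lower.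

The difference, the cyanomethyl member's reaction energy less the trifluoromethyl member's, is itself a reaction energy: that of a formal exchange, the cyanomethyl member's reaction run forwards and the trifluoromethyl member's run backwards.

As the medium changes, the trifluoromethyl member's reaction energy shifts by +1.4 kcal/mol, the cyanomethyl member's by +2.0 kcal/mol; that takes the difference from +0.8 kcal/mol to +1.4 kcal/mol: a change of 0.6 kcal/mol.

The count for this class covers 381 pairs built from 354 reactions: this change of medium shifts a reaction energy by 2.3 kcal/mol and the difference within a pair by 0.3 kcal/mol, median sizes; in eight pairs out of ten the difference changes by at most 0.5 kcal/mol; a lower member is named in the gas phase in 298 pairs; in the conductor-like model of toluene that member stays lower in 288, gives way in none, and the call is too close in 10; this pair is one of the pairs counted for the class.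

In the case of one more pair from this class, the difference in the conductor-like model of toluene can be put equal to the one in the gas phase, a rule that is off by 0.5 kcal/mol or less eight times out of ten; the lower member stays the lower in 288 of 298 pairs that can be ranked; for a single reaction energy the median shift is 2.3 kcal/mol: at least twice a difference's 0.3 kcal/mol; the accuracy of the continuum model is not what these counts test.

For this pair the rule is off by 0.6 kcal/mol, a miss outside the 0.5 kcal/mol that covers eight pairs in ten; and a ranking is possible in the conductor-like model of toluene (the trifluoromethyl member lower) but not in the gas phase.

How often such an estimate holds was counted on some computed cases of the class; for further cases it may hold less often.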